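Two bonds have to be made in `COC(=O)[N:4]=[N+:8]=[N-:1].COC[C:2]1=[CH:3]CCC1>>COC[C@:2]12CCC[C@H:3]1[N:4](C(=O)OC)[N:8]=[N:1]2`: N4-C3 and N1-C2. No bond has to go entirely, yet C3-C2 drops to a single bond, and N4-N8 drops to a single bond. The step drawn here, read from left to right, is a 1,3-dipolar cycloaddition of an azide to an alkene. N4 carries the ester group. C2 carries the methoxymethyl group and C3 carries a hydrogen, and both stand in the five-membered carbon ring of the alkene. In the product that carbon ring is fused to a second five-membered ring, made of C2, C3, N4, N8 and N1.

What has to be known before anyone quotes a barrier for this? How high is the saddle point, and above what? Does its height stay put when the method changes? Does it move when a continuum surrounds the molecules?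

A height needs its terms fixed: unless something else is named, an energy here is an electronic energy at ωB97M-V/def2-TZVP on geometries from B3LYP-D3(BJ)/def2-SVP in the gas phase and a barrier is counted from the separated molecules. On those terms the calculation finds a barrier that comes to 18.5 kcal/mol above the separated molecules, in electronic energy at ωB97M-V/def2-TZVP//B3LYP-D3(BJ)/def2-SVP in the gas phase.

Above what, though? The separated molecules are one zero. The two partners can also sit together as a complex, the minimum at the reactant end of the path, and a sceptic has to ask what the count looks like from there. The same saddle point has a barrier that comes to 21.8 kcal/mol above the complex of the two partners, in electronic energy at ωB97M-V/def2-TZVP//B3LYP-D3(BJ)/def2-SVP in the gas phase. How far apart do the two zeros lie? Counted from the complex of the two partners the barrier in electronic energy at B3LYP-D3(BJ)/def2-SVP in the gas phase is 6.1 kcal/mol higher than counted from the separated molecules. One caution: in a basis of this size each partner borrows the other's basis functions once the two are close, which lowers the complex and the transition state by a few kcal/mol against the separated molecules (basis-set superposition).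

So much for the zero. The method is the next thing to question: what does the barrier do when another one is applied? Side by side, with the saddle point and the minima on both sides kept as optimised at B3LYP-D3(BJ)/def2-SVP, the barrier in electronic energy above the separated molecules in the gas phase comes to 11.0 kcal/mol at B3LYP-D3(BJ)/def2-SVP, 9.7 kcal/mol at B3LYP-D3(BJ)/6-31G(d), 17.0 kcal/mol at ωB97X-D/6-311+G(d,p), 16.0 kcal/mol at ωB97X-D/def2-SVP and 18.5 kcal/mol at ωB97M-V/def2-TZVP. A row of heights leaves one thing to ask: how far does each move from the level on which the geometries were made? In one case, from B3LYP-D3(BJ)/def2-SVP to B3LYP-D3(BJ)/6-31G(d)//B3LYP-D3(BJ)/def2-SVP the barrier, counted from the separated molecules, falls by 1.3 kcal/mol; both barriers are in electronic energy in the gas phase. In another, from B3LYP-D3(BJ)/def2-SVP to ωB97X-D/def2-SVP//B3LYP-D3(BJ)/def2-SVP the barrier, counted from the separated molecules, rises by 5.0 kcal/mol; both barriers are in electronic energy in the gas phase. In the third, from B3LYP-D3(BJ)/def2-SVP to ωB97X-D/6-311+G(d,p)//B3LYP-D3(BJ)/def2-SVP the barrier, counted from the separated molecules, rises by 6.0 kcal/mol; both barriers are in electronic energy in the gas phase.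

The medium is left to test. Four continuum treatments remain, and each has to be checked on its own. First, the barrier, counted from the separated molecules, moves by 0.6 kcal/mol on the way from the gas phase into a conductor-like polarizable continuum model of acetonitrile, at B3LYP-D3(BJ)/def2-SVP, in electronic energy: the two values count as about the same. Second, the barrier, counted from the separated molecules, moves by 0.7 kcal/mol on the way from the gas phase into the SMD (solvation model based on density) continuum model of acetonitrile, at B3LYP-D3(BJ)/def2-SVP, in electronic energy: the two values count as about the same. Third, the barrier, counted from the separated molecules, moves by 0.4 kcal/mol on the way from the gas phase into a conductor-like polarizable continuum model of toluene, at B3LYP-D3(BJ)/def2-SVP, in electronic energy: the two values count as about the same. Fourth, the barrier, counted from the separated molecules, moves by 0.6 kcal/mol on the way from the gas phase into the SMD (solvation model based on density) continuum model of toluene, at B3LYP-D3(BJ)/def2-SVP, in electronic energy: the two values count as about the same.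

Where does the step lead, once the new ring stands? The step has a -31.8 kcal/mol reaction energy between the minima at the two ends of the path, in electronic energy at ωB97M-V/def2-TZVP//B3LYP-D3(BJ)/def2-SVP in the gas phase. The same step shows a -27.7 kcal/mol reaction energy between the minima at the two ends of the path, in electronic energy at B3LYP-D3(BJ)/def2-SVP in the gas phase.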